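`F/[CH:5]=[CH:3]/[CH:9]=[CH2:6].COC(=O)[CH:4]=[CH2:1]`

Ring of six reacting atoms at the saddle point: C1, C4, C5, C3, C9, C6, in that order round the ring. The reaction as drawn: `F/[CH:5]=[CH:3]/[CH:9]=[CH2:6].COC(=O)[CH:4]=[CH2:1]>>COC(=O)[C@H:4]1[C@@H:5](F)[CH:3]=[CH:9][CH2:6][CH2:1]1`. The step drawn here, read from left to right, is a Diels-Alder reaction.

Notes on the partners. `[CH2:6]=[CH:9]/[CH:3]=[CH:5]/F` is butadiene with a fluorine on one end: C5 bears the fluorine and is double-bonded to C3, C3 is single-bonded to C9, and C9 is double-bonded to the terminal methylene carbon C6. The fluorine and C9 are drawn trans across C5-C3. `[CH2:1]=[CH:4]C(=O)OC` is methyl acrylate: C4 bears the methyl ester group and is double-bonded to the terminal methylene carbon C1.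

Bond changes: C6-C1 forms between the two methylene ends, and C5-C4 forms between the two substituted carbons. C3-C5 drops to a single bond, C6-C9 drops to a single bond, C1-C4 drops to a single bond, and C3-C9 rises to a double bond. Shape at the saddle point: endo, with methoxycarbonyl as the reference group. The product `COC(=O)[C@@H:4]1[CH2:1][CH2:6][CH:9]=[CH:3][C@@H:5]1F` has a new six-membered carbon ring, in which C4 bears the ester group and its neighbour C5 bears the fluorine.

In this class two molecules meet at the saddle point; its barriers here are measured from the separated molecules, at B3LYP-D3(BJ)/def2-SVP, gas phase, on that level's own geometries and harmonic frequencies. To the electronic barrier is added the change in zero-point energy, the energy that a molecule's vibrations keep even at absolute zero. In electronic energy the barrier is 9.6 kcal/mol, with zero-point energy 11.6 kcal/mol: this step's correction comes to +2.0 kcal/mol. The class is counted over 3,922 steps: their median correction is +1.7 kcal/mol, and four in five of them fall between +1.3 kcal/mol and +2.1 kcal/mol; the step told here lies inside that range. On a further step of the class add 1.7 kcal/mol to the electronic barrier and keep a margin of 0.4 kcal/mol: that held in at least four of five counted steps. 9.6 kcal/mol plus 1.7 kcal/mol makes 11.3 kcal/mol; computed: 11.6 kcal/mol; the gap, 0.3 kcal/mol, lies inside the margin. This step's electronic barrier is better taken from ωB97M-V/def2-TZVP, which on the same geometries gives 16.8 kcal/mol.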